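In the structure as drawn, `CCO[C@@]1(C)C[C@:3]2(C)[N:5]=[N:2][C@H:1]1[N:7]=[N:4]2`, C3 carries a methyl group and the methylene of the carbon bridge, while C1 carries a single hydrogen and stands next to a ring carbon bearing both an ethoxy group and a methyl group. C1 and C3 are the bridgeheads of a bicycle with three two-atom bridges: N2 and N5 form one, N4 and N7 a second, and the methylene with the ethoxy-bearing carbon the third. In the step, C3-N4 breaks and N7-C1 breaks, and N4 and N7 leave as dinitrogen. C3-N5 rises to a double bond, C1-N2 rises to a double bond, N4-N7 rises to a triple bond, and N2-N5 drops to a single bond. What remains is the six-membered ring of `CCO[C@]1(C)C=NN=C(C)C1`.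

The saddle point of this step and the minima on both sides were optimised at B3LYP-D3(BJ)/def2-SVP, and every other level named below is a single point on those geometries. How high is the barrier at each level, and how far apart do the levels stand for this one saddle point? What follows is electronic energy at B3LYP-D3(BJ)/def2-SVP in the gas phase wherever nothing else is named, with each barrier counted from the reactant at its lowest located minimum.

The other levels are taken in the order of their names. To begin with, going from B3LYP-D3(BJ)/def2-SVP to M06-2X/6-311+G(d,p)//B3LYP-D3(BJ)/def2-SVP, in electronic energy in the gas phase, raises the barrier, counted from the reactant at its lowest located minimum, by 1.5 kcal/mol. Next, going from B3LYP-D3(BJ)/def2-SVP to ωB97X-D/6-311+G(d,p)//B3LYP-D3(BJ)/def2-SVP, in electronic energy in the gas phase, raises the barrier, counted from the reactant at its lowest located minimum, by 3.1 kcal/mol. The last level shares its method with the one before it and has another basis set; here, going from B3LYP-D3(BJ)/def2-SVP to ωB97X-D/def2-TZVP//B3LYP-D3(BJ)/def2-SVP, in electronic energy in the gas phase, raises the barrier, counted from the reactant at its lowest located minimum, by 3.0 kcal/mol.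

The barriers themselves come in the same order, beginning with the level of the geometry. On the geometries optimised at B3LYP-D3(BJ)/def2-SVP, the saddle point's and those of the minima on both sides, the barrier in electronic energy above the reactant at its lowest located minimum in the gas phase comes to 9.6 kcal/mol at B3LYP-D3(BJ)/def2-SVP, 11.1 kcal/mol at M06-2X/6-311+G(d,p), 12.7 kcal/mol at ωB97X-D/6-311+G(d,p) and 12.6 kcal/mol at ωB97X-D/def2-TZVP.

What does the whole step release, with the ring product and dinitrogen apart? The level of the geometry gives a reaction energy in electronic energy between the separate, relaxed molecules of the two sides at B3LYP-D3(BJ)/def2-SVP in the gas phase that comes to -31.8 kcal/mol. Next stands a reaction energy in electronic energy between the separate, relaxed molecules of the two sides at M06-2X/6-311+G(d,p)//B3LYP-D3(BJ)/def2-SVP in the gas phase that comes to -35.4 kcal/mol. Then comes a reaction energy in electronic energy between the separate, relaxed molecules of the two sides at ωB97X-D/6-311+G(d,p)//B3LYP-D3(BJ)/def2-SVP in the gas phase that comes to -34.1 kcal/mol, and the last level gives a reaction energy in electronic energy between the separate, relaxed molecules of the two sides at ωB97X-D/def2-TZVP//B3LYP-D3(BJ)/def2-SVP in the gas phase that comes to -35.8 kcal/mol.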